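In `[CH:3]#[N+:8][S-:5].c1coc([CH:4]=[O:6])n1>>c1coc([C@@H:4]2[S:5][N:8]=[CH:3][O:6]2)n1` two bonds have to be made, C3-O6 and S5-C4. C3 carries one hydrogen and is drawn with a triple bond to N8, which bears a formal positive charge; S5, the other neighbour of N8, bears a formal negative charge in `[CH:3]#[N+:8][S-:5]`. C3-O6 joins that carbon to the carbonyl oxygen of `[O:6]=[CH:4]c1ncco1`, and S5-C4 joins the sulfur to the carbonyl carbon. As drawn, no bond is lost outright: O6-C4, double in the reactant, drops to a single bond, and C3-N8, triple in the reactant, stands as a double bond in the product. The formal charges on N8 and S5 are gone from the drawing of `[CH:3]1=[N:8][S:5][C@@H:4](c2ncco2)[O:6]1`, and the second ring on C4 is drawn alike on both sides. The product has a new five-membered ring. Its members, in order around the ring, are C3, N8, S5, C4 and O6. As drawn, from left to right, this step is a 1,3-dipolar cycloaddition of a nitrile sulfide to a carbonyl group.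

What does it cost to reach the saddle point between the two molecules and that ring? How does the figure for this one saddle point change from one kind of energy to the next? Barriers are counted from the separated molecules; unless something else is named they are given in electronic energy, in the gas phase, at ωB97M-V/def2-TZVP//B3LYP-D3(BJ)/def2-SVP. The starting figure from the calculation is a barrier in electronic energy above the separated molecules at ωB97M-V/def2-TZVP//B3LYP-D3(BJ)/def2-SVP in the gas phase that comes to 4.5 kcal/mol. Vibrations enter next, and the computed figure is a barrier in electronic energy with zero-point energy above the separated molecules at ωB97M-V/def2-TZVP//B3LYP-D3(BJ)/def2-SVP in the gas phase that comes to 6.1 kcal/mol. Thermal terms come with a barrier in enthalpy above the separated molecules at ωB97M-V/def2-TZVP//B3LYP-D3(BJ)/def2-SVP in the gas phase that comes to 5.2 kcal/mol. The next kind of energy brings a barrier in free energy (harmonic, 1 atm) above the separated molecules at ωB97M-V/def2-TZVP//B3LYP-D3(BJ)/def2-SVP in the gas phase that comes to 16.9 kcal/mol. The vibrations can also be handled in another way. In the treatment of low modes after Grimme, the entropy of each vibration lies between that of a harmonic oscillator and that of a free rotor, the softer the vibration the closer to the rotor, while zero-point energy and enthalpy stay harmonic. That treatment gives a barrier in free energy (low modes after Grimme, 1 atm) above the separated molecules at ωB97M-V/def2-TZVP//B3LYP-D3(BJ)/def2-SVP in the gas phase that comes to 17.5 kcal/mol. The remaining variable is the standard state. With the harmonic treatment the calculation places the saddle point at a barrier in free energy (harmonic, 1 M) above the separated molecules at ωB97M-V/def2-TZVP//B3LYP-D3(BJ)/def2-SVP in the gas phase that comes to 15.0 kcal/mol, and with the Grimme treatment at a barrier in free energy (low modes after Grimme, 1 M) above the separated molecules at ωB97M-V/def2-TZVP//B3LYP-D3(BJ)/def2-SVP in the gas phase that comes to 15.6 kcal/mol.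

Where does the step lead? The calculation finds a -23.0 kcal/mol reaction energy in electronic energy between the minima at the two ends of the path at B3LYP-D3(BJ)/def2-SVP in the gas phase. The path shows a -34.3 kcal/mol reaction energy in electronic energy between the minima at the two ends of the path at ωB97M-V/def2-TZVP//B3LYP-D3(BJ)/def2-SVP in the gas phase.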